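The bonds to be made and broken in `COC(OC)[C@H:2]1[S:9][CH:5]=[C:3]1C>>COC(OC)/[CH:2]=[C:3](\C)[CH:5]=[S:9]` are named by the labels S9, C2, C3 and C5. As drawn, from left to right, this step is a four-electron ring opening of a 2H-thiete. The one bond that breaks is S9-C2, and no two atoms that stand apart in the reactant become bonded. The reactant is a four-membered ring of S9, C2, C3 and C5, with its double bond between C3 and C5. C2 is a stereocentre as drawn and carries a hydrogen and a dimethoxymethyl group, whose acetal carbon bears two methoxy groups. C3 carries a methyl group, C5 carries a hydrogen, and S9 has only its two ring bonds. The product is an open chain with two new double bonds: C3-C2 rises to a double bond, S9-C5 rises to a double bond, and C5-C3 drops to a single bond. S9 is now a terminal sulfur bonded to C5 alone, which makes the end of the chain a thioaldehyde, and C2 is now an alkene carbon and a stereocentre no longer. On geometries from B3LYP-D3(BJ)/def2-SVP throughout: electronic energies in the gas phase, with barriers from the reactant at its lowest located minimum. 23.6 kcal/mol at B3LYP-D3(BJ)/def2-SVP, 29.7 kcal/mol at ωB97M-V/def2-TZVP: this step's barrier moves by +6.1 kcal/mol between the two. The median move among 106 steps of its class computed alike is +6.3 kcal/mol; between +5.5 kcal/mol and +7.8 kcal/mol fall eight of ten moves: this step lies inside that span. The ωB97M-V/def2-TZVP barrier of a next step computed alike is estimated from its B3LYP-D3(BJ)/def2-SVP barrier by adding the class's median, and 1.5 kcal/mol is the allowance: among the steps counted the allowance covered eight of ten or more. With nothing added this step's barriers at B3LYP-D3(BJ)/def2-SVP and at ωB97M-V/def2-TZVP lie 6.1 kcal/mol apart; with the median added the sum reads 29.9 kcal/mol and misses by 0.2 kcal/mol: within the allowance. The 106 steps counted include this step.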